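`C/[N:5]=[N+:8](\C)[N-:2]C(=O)C(F)(F)F.C/[CH:6]=[CH:7]/CC#N>>C[N:5]1[N:8](C)[N:2](C(=O)C(F)(F)F)[C@H:7](CC#N)[C@H:6]1C`

`CC(=O)[N-:2]/[N+:8](C)=[N:5]/C.C/[CH:6]=[CH:7]/CC#N>>CC(=O)[N:2]1[N:8](C)[N:5](C)[C@H:6](C)[C@H:7]1CC#N`

Read from left to right, both reactions drawn here are of one class: each is a 1,3-dipolar cycloaddition of an azimine to an alkene.

One change separates the two structures: the acyl group on N2 is trifluoroacetyl in the trifluoroacetyl member and acetyl in the acetyl member. The three fluorines of the one are three hydrogens in the other, and the rest of the drawing stays the same.

Each azimine is a chain of three nitrogens, N5, N8 and N2. N5 carries a methyl group and is drawn double-bonded to N8. N8 carries a second methyl group and the formal plus charge. N2 carries the formal minus charge and the acyl group. The partner in both members is the same alkene: a trans C6-C7 double bond with a methyl group on C6 and a cyanomethyl group on C7.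

In both members, N5-C6 forms at one end and N2-C7 forms at the other. N5-N8 drops to a single bond, and so does C6-C7. As drawn, no bond breaks outright.

The changed group sits directly on N2, an atom that gains a bond. Its carbonyl carbon is attached to N2, and the carbon bearing the fluorines or hydrogens stands two bonds from N2.

Each product is a saturated five-membered ring of N2, N8, N5, C6 and C7, a triazolidine. Methyl groups sit on N5, N8 and C6, the cyanomethyl group sits on C7, and N2 keeps its acyl group.

At 1.0 kcal/mol or less a gap counts as too close to call; no structure is optimised anew for the other kind of energy: geometries and harmonic frequencies are those of B3LYP-D3(BJ)/def2-SVP; the two barriers have the same kind of zero: the separated molecules; the barriers are given at B3LYP-D3(BJ)/def2-SVP, in the gas phase, all of them; the free energies are for 298.15 K, each molecule taken as an ideal gas at 1 atm; two freely moving molecules have become one body at the saddle point, which trades translation and rotation for vibration, and the free energy counts this trade where the electronic energy does not.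

The trifluoroacetyl member's barrier stands at 5.3 kcal/mol and the acetyl member's at 6.7 kcal/mol in electronic energy: the trifluoroacetyl member has the lower barrier, by 1.4 kcal/mol.

The trifluoroacetyl member comes to a barrier of 21.5 kcal/mol in free energy, the acetyl member to one of 22.6 kcal/mol; the trifluoroacetyl member's is the lower by 1.1 kcal/mol.

With the change of the kind of energy the trifluoroacetyl member's barrier moves by +16.2 kcal/mol and the acetyl member's by +15.9 kcal/mol; with its sign, as the acetyl member's barrier less the trifluoroacetyl member's, the gap reads +1.4 kcal/mol and then +1.1 kcal/mol: a move of 0.3 kcal/mol.

Over 189 counted pairs, made of 162 reactions of this class, a barrier's move has a median size of 15.6 kcal/mol, a gap's move one of 0.5 kcal/mol, and eight of ten gaps move by no more than 1.0 kcal/mol; among the 117 pairs with a called gap in electronic energy the order is the same in free energy for 98, the other way round for none and too close to call for 19; the count takes in this pair too.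

Where a further pair of the class comes in, the estimate of the gap in free energy is the gap in electronic energy, to within 1.0 kcal/mol in eight cases of ten; a single barrier is another matter: its median move, 15.6 kcal/mol, is at least twice the gap's, 0.5 kcal/mol; how true the harmonic treatment is lies outside these numbers.

This pair's gap moves by 0.3 kcal/mol, within the allowance of 1.0 kcal/mol; the pair's order holds: the trifluoroacetyl member has the lower barrier in electronic energy and in free energy.

How often such an estimate holds was counted on some computed cases of the class; for further cases it may hold less often.

Each member's transition state is the endo one; the exo paths are not compared here. The electronic barriers are better taken from ωB97M-V/def2-TZVP, which on the same geometries gives 14.7 kcal/mol for the trifluoroacetyl member and 14.4 kcal/mol for the acetyl member. By those values the two barriers are too close to rank. In free energy, by the same corrections as above, they become 30.9 kcal/mol for the trifluoroacetyl member and 30.3 kcal/mol for the acetyl member, so there the two barriers are too close to rank.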